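The step as drawn is `COc1ccc([N:8]2[CH2:7][CH2:9][C:2]2=O)cc1>>COc1ccc([N:8]=[C:2]=O)cc1.[CH2:7]=[CH2:9]`. The step drawn here, read from left to right, is a [2+2] cycloreversion of a beta-lactam to an alkene and an isocyanate.

The left side is one molecule, `COc1ccc([N:8]2[CH2:7][CH2:9][C:2]2=O)cc1`, built on a four-membered ring. The ring nitrogen N8 carries a para-methoxyphenyl group: a benzene ring with a methoxy group on the carbon opposite the nitrogen. Next to N8 stands C2, the carbonyl carbon of the lactam, with its oxygen drawn on a double bond. The other two ring atoms are plain methylene groups, each with two hydrogens and no substituent: C7 is bonded to N8, and C9 is bonded to C2.

The right side has two molecules. One is `COc1ccc([N:8]=[C:2]=O)cc1`, para-methoxyphenyl isocyanate, with a chain of two double bonds running from N8 through C2 to the oxygen. The other is `[CH2:7]=[CH2:9]`, ethylene, made of C7 and C9 and their hydrogens.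

Reading across, C9-C2 breaks and C7-N8 breaks, and these are opposite edges of the ring. No pair of atoms that stands unbonded on the left is bonded on the right. C9-C7 rises to a double bond, and N8-C2 rises to a double bond.

Both reaction energies are taken between the separate, relaxed molecules of the two sides, the reactant side's energy being taken off the product side's; throughout this class one molecule becomes two; everything here is at B3LYP-D3(BJ)/def2-SVP in the gas phase, the geometries and harmonic frequencies too; free energies are for ideal gases at 298.15 K, each species at 1 atm. This step has an electronic reaction energy of 20.2 kcal/mol; in free energy it stands at 3.9 kcal/mol: a correction of -16.3 kcal/mol. By itself the entropy term is -13.2 kcal/mol: each of the two products has translation and rotation of its own, where the one reactant had a single share; zero-point energy and thermal enthalpy make up the other -3.1 kcal/mol of the correction. Whatever the class, over 8,144 computed steps in which one molecule becomes two, the largest with 24 non-hydrogen atoms, the correction has a median of -15.1 kcal/mol, and four in five lie between -17.1 kcal/mol and -13.3 kcal/mol; for a similar step of a class not counted here: take 15.1 kcal/mol off its electronic reaction energy; margin 2.0 kcal/mol. That margin comes from the steps counted, most of which lose a small molecule, and does not hold for every class: many steps that split a molecule take off about 18 kcal/mol. The 46 steps counted for this class have their median correction at -16.8 kcal/mol, and four in five of the corrections lie between -17.9 kcal/mol and -16.2 kcal/mol; this step lies inside that range. Knowing the class sharpens the estimate: take 16.8 kcal/mol off the electronic reaction energy of a further step to reach the one in free energy, margin 1.1 kcal/mol, that range's farthest reach from its median; a margin here is on the correction alone, not on the reaction energy's own accuracy. The coarser rule, worked on this step, gives 5.1 kcal/mol where the calculation has 3.9 kcal/mol: 1.2 kcal/mol apart, inside the coarser rule's margin of 2.0 kcal/mol. The class's rule, worked likewise: 20.2 kcal/mol less 16.8 kcal/mol gives 3.4 kcal/mol, 0.5 kcal/mol from the computed 3.9 kcal/mol, inside the class's margin of 1.1 kcal/mol; the nearer estimate is the class's.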